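The bonds to be made and broken stand on the two sides of `CC(C)(C)[C:2](c1ccccc1Cl)=[O+:8][BH3-:5]>>CC(C)(C)[C@H:2](c1ccccc1Cl)[O:8][BH2:5]`: H5-C2 is new on the right, and B5-H5 is gone. As drawn, from left to right, this step is a hydride shift from boron to carbon in the Lewis adduct of a borane and a carbonyl compound. The left side is one molecule, `[BH3-:5][O+:8]=[C:2](c1ccccc1Cl)C(C)(C)C`, an adduct whose carbonyl compound is a ketone. C2, the carbonyl carbon, carries a tert-butyl group and an ortho-chlorophenyl ring, whose chlorine stands on the ring carbon next to the one bonded to C2. B5 is attached to the carbonyl oxygen O8 and bears three hydrogens, H5 among them. As drawn, O8 holds a formal positive charge and B5 a formal negative charge, and the molecule as a whole is neutral. The right side is also one molecule, `[BH2:5][O:8][C@@H:2](c1ccccc1Cl)C(C)(C)C`. The former H5 is bonded to C2 there, and B5 bears the two remaining hydrogens. C2-O8 drops to a single bond, and both formal charges are gone. B5 is three-coordinate on this side and four-coordinate on the other, while C2 is four-coordinate here and three-coordinate on the other. With H5 attached, C2 bears four different groups, and the drawing specifies one configuration at this stereocentre. Both reaction energies are taken between the reactant and the product, each at its lowest located minimum, the reactant side's energy being taken off the product side's; in this class one molecule becomes another; geometries, harmonic frequencies and energies are all computed at B3LYP-D3(BJ)/def2-SVP in the gas phase; each species counts as an ideal gas at 1 atm, 298.15 K. A correction of +3.8 kcal/mol leads from this step's reaction energy of -36.8 kcal/mol in electronic energy to -33.0 kcal/mol in free energy. By itself the entropy term is +1.7 kcal/mol: no molecule is gained or lost, so little free motion is traded for vibration or back; zero-point energy and thermal enthalpy make up the other +2.1 kcal/mol of the correction. Over all 14,077 computed steps in which one molecule becomes another, whatever their class, none larger than 26 non-hydrogen atoms, the corrections centre on a median of 0.0 kcal/mol, with four in five between -1.7 kcal/mol and +2.8 kcal/mol; without a class to go by, the estimate is the electronic reaction energy itself, give or take 2.8 kcal/mol. For the 253 steps counted in this class alone the correction has a median of +2.8 kcal/mol and spans +1.7 kcal/mol to +3.7 kcal/mol in four cases of five; the step told here stands over that range. The class's rule gives a further step's reaction energy in free energy as its electronic reaction energy plus 2.8 kcal/mol, give or take 1.1 kcal/mol (how far that range reaches from its median); both margins are on the correction between the two kinds of energy, neither on the level's own error. Worked on this step, the rule by the count of molecules keeps -36.8 kcal/mol; computed: -33.0 kcal/mol; 3.8 kcal/mol apart, outside the count's margin of 2.8 kcal/mol. By the class's rule the estimate is -36.8 kcal/mol plus 2.8 kcal/mol, or -34.0 kcal/mol: a gap of 1.0 kcal/mol to the computed -33.0 kcal/mol, inside that rule's margin of 1.1 kcal/mol; of the two the class's rule lands nearer; since the class's margin is the longer side of the class's range, a step beyond the end nearer the median can still lie inside that margin.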